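Take the drawing first: `c1[cH:3][c:8]2c(nc(C(=O)N(Cc3ccccc3)C)[n:1][c:6]2-[c:5]2[c:2](ccc[cH:4]2)[F:9])cc1`

You asked: how hard is it to swing the fluorinated ring past the core? Start at the methyl group on the amide nitrogen, which also carries a benzyl group, and go through the carbonyl to the ring carbon between the two ring nitrogens. That ring of six atoms is fused to a benzene ring, and its carbon C6, bonded to N1 and C8, holds the fluorinated ring through C5-C6. That bond is the moving part. No bond forms or breaks: this is a rotation around the bond that joins two aromatic rings, through the plane. Of the four atoms beside the axis, C2 bears a fluorine, C4 bears a hydrogen, C8 belongs to a fused ring and N1 is bare. OrbMol v2 (a neural network potential) provided both energies and geometries.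

The forecaster pictured the two rings well turned against each other at the start, with H4 kept away from H3 and the fluorine on C2 kept away from the lone pair of N1. Some conjugation across C5-C6 was taken to resist a full right angle, but the forecaster judged the peri contact the stronger influence and settled on a twist somewhat beyond that of a simple biaryl. In the passing form the forecaster saw H4 driven into H3, a clash likened to that of a phenyl group on a naphthalene alpha position. On the other edge the fluorine faced N1, where no hydrogen stood in the way, but the lone pairs of the two atoms were thought to repel each other and add a smaller penalty. Regained conjugation was expected to offset little, while splaying of the bond in the plane and buckling of the ring were expected to soften the total, and the far amide and benzyl groups were set aside as almost irrelevant. Because this passage kept the fluorine away from the peri hydrogen, the forecaster called it the easier of the two and committed to a moderate barrier.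

Now follow the ring through the calculation. At the saddle point C2 faces N1 and C4 faces C8. At the transition state the twist of one ring against the other comes to 9°; it is about 60° in the first minimum and about 60° in the second minimum. For the twist at the start the guess came to 57°, about 3° too narrow. On the edge where C2 faces N1, the closest contact at the saddle point is F9···N1 at 2.52 Å, and on the edge where C4 faces C8, the closest contact at the saddle point is H4···H3 at 1.65 Å. In the first minimum C5-C6 is 1.49 Å, at the transition state 1.50 Å, in the second minimum 1.49 Å. Energies are gas-phase electronic energy, counted from the starting minimum, unless noted. The passage costs a 13.1 kcal/mol barrier in electronic energy, and the thermal treatment gives 13.6 kcal/mol as the free energy of activation at 298 K (low modes after Grimme). The path began from one starting conformer. The forecast of 8.5 kcal/mol for the barrier in electronic energy proved 4.6 kcal/mol too low. The potential stands in for ωB97M-V in def2-TZVPD. The end minus the start is 0.8 kcal/mol in electronic energy, too little to call one the lower; in free energy at 298 K, the end minus the start is 0.9 kcal/mol. Only this passage was computed, not the one that brings C2 past C8.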